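The forecaster reasoned from one drawing: `CC(=O)c1ccc(/[N:3]=[CH:7]/[CH:5]=[N+:1]=[N-:6])cc1>>CC(=O)c1ccc(-[n:3]2[cH:7][cH:5][n:1][n:6]2)cc1`. I take it as it stands.

The step drawn here, read from left to right, is a ring closure of an alpha-diazoimine to a 1,2,3-triazole.

I read the atoms one at a time. N3 is the imine nitrogen, double-bonded to C7. C7 is joined to C5. C5 bears the diazo group, with N1 as its inner nitrogen and N6 as its terminal one. The drawing gives N1 a formal plus and N6 a formal minus. N3-N6 is the one bond marked to form, and none is marked to break. The product has a five-membered ring. An aryl ring stands on N3 on both sides of the arrow, with an acetyl group para on it.

Now the forecaster's line of thought. The forecaster thought the closure would be intrinsically facile. The forecaster argued that a formally charge-separated diazo unit would give way to a neutral ring. The step should then be strongly exothermic. The transition state should then come early, with the forming bond still long. The forecaster pictured N3 as the nucleophilic end meeting an electrophilic N6. The forecaster reasoned that the acetyl group would pull density out of the N3 lone pair. That should raise the barrier slightly. The forecaster concluded with a value for the barrier, a value for N3-N6 at the saddle point and an early transition state.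

I leave the forecast there and turn to the calculation. I start with the path itself. The path has a single stage.

Next I need the height of the climb. Unless something else is named, an energy here is an electronic energy at ωB97M-V/def2-TZVP on geometries from B3LYP-D3(BJ)/def2-SVP in the gas phase, and a barrier is counted from the minimum at the reactant end of the path. The climb comes out as a barrier of 9.8 kcal/mol in electronic energy above the minimum at the reactant end of the path at ωB97M-V/def2-TZVP//B3LYP-D3(BJ)/def2-SVP in the gas phase. The blind forecast of 16.0 kcal/mol for the barrier in electronic energy above the minimum at the reactant end of the path at ωB97M-V/def2-TZVP//B3LYP-D3(BJ)/def2-SVP in the gas phase was 6.2 kcal/mol too high.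

I commit to that and look at the two ends. The calculation gives a reaction energy in electronic energy between the minima at the two ends of the path at ωB97M-V/def2-TZVP//B3LYP-D3(BJ)/def2-SVP in the gas phase that comes to -22.1 kcal/mol.

Now the forming bond. The optimised saddle point has N3-N6 at 2.27 Å at the transition state. The forecast of 2.05 Å for N3-N6 was 0.22 Å too short. The closed ring has N3-N6 at 1.36 Å at the product end of the path.

One question remains: the look of the saddle point. By bond order is meant the Wiberg bond order in the IAO basis, by charge the IAO charge, at B3LYP-D3(BJ)/def2-SVP. How far has the new bond come? I find a bond order of 0.31 for N3-N6 at the transition state, and N3-N6 has made 21% of its change in bond order. Along the chain I read a bond order of 1.26 for C7-C5, a bond order of 1.62 for N3-C7 and a bond order of 2.24 for N1-N6. The blind forecast that the transition state would be early holds: the transition state is early.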